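Start with what hangs on the reacting atoms as drawn. The nitrile oxide `Br[C:7]#[N+:2][O-:3]` has three reacting atoms in a row, C7, N2 and O3. A bromine stands on C7, and that bromine is the only substituent this molecule has. N2 carries a formal positive charge and O3 a formal negative charge. The alkene `CC(C)/[CH:5]=[CH:6]/[N+](=O)[O-]` has its double bond between C5 and C6, and each of these two carbons bears one hydrogen and one group. C5 carries an isopropyl group, attached through the central carbon of that group. C6 carries a nitro group, attached through its nitrogen. The two groups stand on opposite sides of the double bond as drawn.

In this one step, two new bonds form: C7-C5 and O3-C6. The reacting atoms make a ring of five atoms at the transition state. In the same step, C7-N2 goes from the triple bond drawn in the nitrile oxide down to a double bond, and C5-C6 drops to a single bond.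

The product is `CC(C)[C@@H:5]1[C:7](Br)=[N:2][O:3][C@H:6]1[N+](=O)[O-]`. Its ring has five members, with one oxygen and one nitrogen bonded to each other. Going round from the oxygen, the ring reads O3, C6, C5, C7, N2, and then back to O3. The bromine stays on C7, which is now the ring carbon double-bonded to N2. The nitro group stays on C6, the ring carbon bonded to O3. The isopropyl group stays on C5, the ring carbon between C6 and C7. N2 and O3 carry no formal charges in the product as drawn. C5 and C6 each keep their one hydrogen, and both are drawn as stereocentres. Every atom of the two starting molecules ends up in this one product.

As drawn, this reaction is a 1,3-dipolar cycloaddition of a nitrile oxide to an alkene; a card of that class is counted over 40 such reactions that we have computed ourselves, each with a path that joins its two ends; all of them pair a nitrile oxide with an (E)-1,2-disubstituted alkene, come from parent structures in which the group on the nitrile oxide's carbon and the (E) group on the beta carbon of the nitroalkene are varied, and have 10 to 12 non-hydrogen atoms in all. At ωB97M-V/def2-TZVP//B3LYP-D3(BJ)/def2-SVP in the gas phase, all energies are electronic; a barrier counts from the separated molecules. From 8.7 kcal/mol to 15.9 kcal/mol run the middle eight tenths of the card's barriers; the median of all is 12.3 kcal/mol. How far such an estimate carries, the members show: left out in turn and given the median of the others, they are missed by 3.2 kcal/mol on the mean; for 22% of them the estimate lies within two kcal/mol. The card's estimate for this reaction, made without it, comes to 12.8 kcal/mol. Calculated, the barrier is 9.7 kcal/mol. Against the card's middle eight tenths this barrier lies inside the span. The estimate is 3.1 kcal/mol too high; this miss is about as large as the card's mean error, 3.2 kcal/mol. At the saddle point, for C7-C5 the card's middle eight tenths run from 2.09 Å to 2.25 Å, the card's estimate is 2.19 Å, the calculated length 2.19 Å; for O3-C6 the card's middle eight tenths run from 2.24 Å to 2.38 Å, the card's estimate is 2.31 Å, the calculated length 2.37 Å. As judged by how far its bonds have changed, the saddle point is early.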